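Read the drawing for what sits on the reacting atoms: `C[C:2](C#N)=[N+:7]=[N-:6].FC(F)(F)[N:5]=[CH2:9]>>C[C@:2]1(C#N)[N:7]=[N:6][N:5](C(F)(F)F)[CH2:9]1`. On the left, the diazo compound `C[C:2](C#N)=[N+:7]=[N-:6]` has its carbon, C2, carrying a methyl group and a cyano group and no hydrogen. C2 is double-bonded to N7, which bears the formal plus charge, and N7 is double-bonded to the end nitrogen N6, which bears the formal minus charge. In the imine `[CH2:9]=[N:5]C(F)(F)F`, C9 is a methylene end with two hydrogens on it, and N5 carries a trifluoromethyl group, three fluorines on the one carbon bonded to N5. The substituents therefore stand at one end of each partner: the methyl and cyano groups at C2, the trifluoromethyl group at N5. The other ends, N6 and C9, carry no carbon group at all.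

The step drawn here, read from left to right, is a 1,3-dipolar cycloaddition of a diazo compound to an imine.

Now the bonds, one at a time. Two bonds form: C2-C9 joins the diazo carbon to the methylene end, and N6-N5 joins the end nitrogen to the imine nitrogen. Each new bond links a substituted end of one partner to the bare end of the other. C2-N7 drops to a single bond. C9-N5 drops to a single bond. Nothing leaves the molecule: every atom of both partners ends up in `C[C@@:2]1(C#N)[CH2:9][N:5](C(F)(F)F)[N:6]=[N:7]1`. Walk round the product and the ring runs C2, N7, N6, N5, C9 and back to C2. The formal charges on N7 and N6 are gone in the drawing. C2 now has four different things on it, the methyl group, the cyano group, N7 and C9, and the product is drawn with one configuration there. C9 is still a methylene, now bonded to C2 and N5. N5 keeps its trifluoromethyl group and has single bonds to N6 and C9.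

At the saddle point the reacting atoms C2, C9, N5, N6 and N7 form a ring of five atoms. The path was followed from that saddle point down to both ends. The question for this step is where on that path the saddle point lies, and what share of the change in C2-C9 and N6-N5 is made there.

Counted from the complex of the two partners, the energies are electronic, at B3LYP-D3(BJ)/def2-SVP in the gas phase; how far a bond has come is measured by the share made of its change in Wiberg bond order from end to end of the path. This step's barrier is 18.0 kcal/mol and its reaction energy -13.2 kcal/mol. The saddle point in numbers: C2-C9 2.02 Å (bond order 0.48) and N6-N5 2.24 Å (bond order 0.27). On the mean the two forming bonds have come 37% of their way at the saddle point; the 53 steps of its class computed alike show a median of 37%, eight of ten between 33% and 41%: this step lies inside that span. Cut in two at their median reaction energy, -14.6 kcal/mol, these steps part so: the more downhill half has its saddle points at a median of 34%, the other half at 40%: in this class the bonds have come less far at the saddle points of the more downhill steps; this step is of the less downhill half. Its class beside two others computed alike, in the order of their median reaction energies; each gives that median and the median of how far the bonds have come at the saddle points: 126 steps of the kind a 1,3-dipolar cycloaddition of an azomethine ylide to an alkyne: -67.5 kcal/mol, 21%; this step's own class, 53 steps: -14.6 kcal/mol, 37%; 73 steps of the kind a 1,5-electrocyclisation of a vinyldiazo compound to a 3H-pyrazole: -2.4 kcal/mol, 41%. Of every 100 steps of this step's class 60 have the bond in C2-C9's place further along at the saddle point, 0 the one in N6-N5's place, and in 40 the two are level or no call can be made; in this step C2-C9 is the further along. In this step's class the bonds have come within 4 points of the class's median in eight of ten or more of the steps: so much to allow for on a next step of the class; less far the more downhill that next step is. At the more reliable ωB97M-V/def2-TZVP the median reaction energy for the 1,5-electrocyclisation of a vinyldiazo compound to a 3H-pyrazole would be about -9 kcal/mol in place of -2.4 kcal/mol.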